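Bonds to make and break in `CC(C)(C)[C:9]([O:8][CH2:7][C:6]#[CH:2])=[CH2:3]>>CC(C)(C)[C:9](=[O:8])[CH2:3][CH:2]=[C:6]=[CH2:7]`: C3-C2 forms and O8-C7 breaks. The step drawn here, read from left to right, is a propargyl Claisen-type [3,3]-sigmatropic rearrangement to an allene.

Start with the reactant, `[CH:2]#[C:6][CH2:7][O:8][C:9](=[CH2:3])C(C)(C)C`. It is an ether, with O8 as the bridge between C9 and C7. One arm is the vinyl part: C9 carries a tert-butyl group and a double bond to C3, a terminal methylene carbon. The other arm is the propargyl part: C7 is a methylene carbon joined to C6, and C6 has a triple bond to C2, the terminal alkyne carbon with one hydrogen. Read along the chain, the six atoms run C3, C9, O8, C7, C6, C2, with C3 and C2 at its two ends. The tert-butyl group stays on C9, untouched.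

The new bond C3-C2 joins the two ends of that chain, and the break at O8-C7 opens it between those two atoms. At the saddle point the reacting atoms form a ring of six atoms. Four other bonds change order. C9-O8 rises to a double bond, and C7-C6 rises to a double bond. C3-C9 drops to a single bond, and C6-C2 goes from triple to double.

The product, `[CH2:7]=[C:6]=[CH:2][CH2:3][C:9](=[O:8])C(C)(C)C`, is new in two ways. C9 is now a ketone carbon, bearing O8, the tert-butyl group and C3. The allene runs C2, C6, C7, with C6 at its centre, C7 a terminal methylene, and C2 carrying one hydrogen and the link to C3, now a methylene between C2 and C9.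

Geometries from B3LYP-D3(BJ)/def2-SVP; on them electronic energies in the gas phase, barriers from the reactant at its lowest located minimum. This step's barrier is 31.9 kcal/mol at M06-2X/def2-TZVP and 30.8 kcal/mol at ωB97M-V/def2-TZVP: it moves by -1.1 kcal/mol. Eight of ten of the 112 steps of its class computed alike show a move between -1.8 kcal/mol and -0.9 kcal/mol, with a median of -1.2 kcal/mol: this step lies inside that span. For a next step of this class computed alike: add the class's median to the barrier at M06-2X/def2-TZVP and allow for 0.6 kcal/mol: so near the sum came to the barrier at ωB97M-V/def2-TZVP in eight of ten or more of these steps. On this step itself 31.9 kcal/mol with the median added gives 30.7 kcal/mol, 0.1 kcal/mol from the 30.8 kcal/mol at ωB97M-V/def2-TZVP: within that allowance.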